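Start with what sits on the reacting atoms. In `C[C:6](C)=[N+:9]=[N-:4]` the carbon C6 carries two methyl groups and is joined to N9, which is joined in turn to the terminal nitrogen N4; as drawn, N9 has a formal positive charge and N4 a formal negative one. In `C/[CH:5]=[CH:7]/[N+](=O)[O-]` the two carbons of the double bond are C5, which carries a methyl group, and C7, which carries the nitro group.

Which bonds can be made? The three-atom unit C6, N9, N4 offers its two ends to the two alkene carbons, and a five-membered ring results either way. On the path called nitro-bearing carbon at nitrogen, C6-C5 forms and N4-C7 forms, giving `C[C:6]1(C)[N:9]=[N:4][C@@H:7]([N+](=O)[O-])[C@@H:5]1C`. On the path called nitro-bearing carbon at carbon, C6-C7 forms and N4-C5 forms, giving `C[C:6]1(C)[N:9]=[N:4][C@@H:5](C)[C@@H:7]1[N+](=O)[O-]`. In the drawn products C5 and C7 are linked by a single bond, and so are C6 and N9.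

What would one expect from the structures alone? The forecaster reasoned that C6 should be the nucleophilic end of the diazo unit, further enriched by its two methyl groups. It reasoned that C5 should be the electrophilic end of the alkene, with the nitro group drawing density away through C7. Pairing C6 with C5 would then push negative charge toward C7, where the nitro group could spread it. The forecaster argued that the opposite pairing would join C6 to the less electrophilic carbon and would leave the charge where it could not be spread. The forecaster expected that the nitro-bearing carbon at nitrogen path would have the lower barrier.

A convention is needed before any energy is named: unless something else is named, an energy here is an electronic energy at ωB97M-V/def2-TZVP on geometries from B3LYP-D3(BJ)/def2-SVP in the gas phase, and a barrier is counted from the separated molecules. On the two barriers, the blind forecast that the nitro-bearing carbon at nitrogen path would have the lower barrier does not hold: the barrier in electronic energy above the separated molecules at ωB97M-V/def2-TZVP//B3LYP-D3(BJ)/def2-SVP in the gas phase on the nitro-bearing carbon at carbon path, 5.2 kcal/mol, and that on the nitro-bearing carbon at nitrogen path, 6.0 kcal/mol, are about the same.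

How wide is the gap? In the calculation the barrier in electronic energy above the separated molecules at ωB97M-V/def2-TZVP//B3LYP-D3(BJ)/def2-SVP in the gas phase of the nitro-bearing carbon at nitrogen path and that of the nitro-bearing carbon at carbon path lie 0.8 kcal/mol apart, which counts as about the same.

What do the saddle points look like? In each the reacting atoms form a ring of five atoms. The optimised structure has 2.18 Å for C6-C5 and 2.38 Å for N4-C7 at the transition state of the nitro-bearing carbon at nitrogen path. The other saddle point shows 2.33 Å for C6-C7 and 2.09 Å for N4-C5 at the transition state of the nitro-bearing carbon at carbon path.

How far have the new bonds come? A word on the measure: by bond order is meant the Wiberg bond order in the IAO basis, at B3LYP-D3(BJ)/def2-SVP. By that measure C6-C5 stands at 40% of its change in bond order at the transition state of the nitro-bearing carbon at nitrogen path, and N4-C7 stands at 22% of its change in bond order. As for the sequence, at the transition state of the nitro-bearing carbon at nitrogen path, C6-C5 is further along than N4-C7. Turning to the nitro-bearing carbon at carbon path, C6-C7 stands at 30% of its change in bond order at the transition state of the nitro-bearing carbon at carbon path, and N4-C5 stands at 38% of its change in bond order. Along the whole course, the transition state is early in both paths.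

What about the products? Computed for the two rings, the reaction energy in electronic energy between the separate, relaxed molecules of the two sides at ωB97M-V/def2-TZVP//B3LYP-D3(BJ)/def2-SVP in the gas phase on the nitro-bearing carbon at carbon path, -43.0 kcal/mol, is lower than that on the nitro-bearing carbon at nitrogen path, -38.7 kcal/mol.

What do the barriers look like at the level of the geometries themselves? There the barrier in electronic energy above the separated molecules at B3LYP-D3(BJ)/def2-SVP in the gas phase on the nitro-bearing carbon at carbon path, 1.5 kcal/mol, is lower than that on the nitro-bearing carbon at nitrogen path, 2.6 kcal/mol.

Which path, then, is named? For the barriers of the convention above, the nitro-bearing carbon at carbon path and the nitro-bearing carbon at nitrogen path lie too close to name a winner.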